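The bonds you have to make and break in `Fc1ccccc1[S@@:4](=[O:3])[S:9][CH:2]1CCCC1>>Fc1ccccc1[S:4][OH:3].C1CC[C:2](=[S:9])C1` are these: H2-O3 forms, H2-C2 breaks and S9-S4 breaks. The step drawn here, read from left to right, is a syn elimination of a thiosulfinate over five centres, giving a thiocarbonyl compound and a sulfenic acid. What is the reactant, then? It is the thiosulfinate on the left, built around S4. You find three groups drawn on S4: O3 by a double bond, S9 by a single bond, and an aromatic ring that bears fluorine on the carbon next to the point of attachment. S4 is also drawn as a stereocentre with a fixed configuration. What sits on the other sulfur? S9 has two neighbours, S4 and C2. C2 is a member of a saturated ring of five carbons, and H2 is the one hydrogen it bears; its two remaining bonds run to methylene groups of that ring. Which atom receives H2? You reach O3 from C2 through S9 and S4. At the saddle point the reacting atoms H2, C2, S9, S4 and O3 form a ring of five atoms. What is new on the right? Two molecules stand there. In the sulfenic acid, O3 bears the former H2, S4-O3 drops to a single bond, and S4 now has two neighbours. In the thiocarbonyl compound, C2-S9 rises to a double bond, and S9 is a terminal atom. Electronic energies in the gas phase, barriers from the reactant at its lowest located minimum; both levels on geometries from B3LYP-D3(BJ)/def2-SVP. 26.0 kcal/mol at M06-2X/def2-TZVP, 28.3 kcal/mol at ωB97M-V/def2-TZVP: this step's barrier moves by +2.3 kcal/mol between the two. The median move among 96 steps of its class computed alike is +2.1 kcal/mol; eight of ten of those steps lie between +1.8 kcal/mol and +2.2 kcal/mol: this step lies over the upper end of that span. Take the barrier at M06-2X/def2-TZVP of a next step computed alike and add the median of its class; the barrier at ωB97M-V/def2-TZVP should lie within 0.3 kcal/mol of that: eight of ten or more of the steps counted came within the allowance. Before anything is added, this step's two barriers stand 2.3 kcal/mol apart; with the median added the sum reads 28.1 kcal/mol and misses by 0.2 kcal/mol: within the allowance; the allowance is the greater distance from the median to an end of the span, so a step past the end nearer the median may still lie within it. The 96 steps counted do not include this step.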